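The forecaster had before it the two drawn structures, the list of bonds that change, and the method to be applied. It had no energy, no distance and no bond order from the calculation.

What do the structures show? The reactant is `C/[N:3]=[C:9](\O)[C:8](C)=[CH2:7]`, an open chain of four reacting atoms that runs from the methylene carbon C7 through C8 and C9 to the nitrogen N3. C8 carries a methyl group, C9 a hydroxyl group, and N3 a methyl group. The product is `C[N:3]1[CH2:7][C:8](C)=[C:9]1O`. In it C7-N3 forms, so a ring of four atoms closes. C8-C7 drops to a single bond, C9-C8 rises to a double bond, and C9-N3 drops to a single bond. No bond breaks.

Where on the path would the transition state lie? The forecaster reasoned that a small ring and the end of the chain's conjugation should make the closure cost energy. It reasoned that the transition state would therefore be late.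

How long would the new bond be there? The forecaster expected C7-N3 to be already quite short at the transition state. It thought that a nitrogen terminus should make this distance slightly shorter than a carbon terminus would.

How high would the barrier be? The forecaster argued that the closure is the reverse of a favourable ring opening, so that its barrier should be high. It thought that the substituents would do little to help the closure.

Now the calculation, beginning with the geometry. At the saddle point the reacting atoms form a ring of four atoms, and the calculation gives a C7-N3 distance of 2.02 Å at the transition state. At the end of the closure it gives a C7-N3 distance of 1.51 Å at the product end of the path.

How far have the bonds changed at that point? A convention comes in here: the charges are IAO charges and the bond orders are of Wiberg's kind, in the IAO basis, at B3LYP-D3(BJ)/def2-SVP. The calculation gives a C7-N3 bond order of 0.57 at the transition state, and C7-N3 has covered 57% of the way to its product bond order. Around the rest of the ring it gives a C8-C7 bond order of 1.31, a C9-C8 bond order of 1.39 and a C9-N3 bond order of 1.35. As for the course of these changes, along the path the bonds change in one stage.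

What happens to the charge on the two termini? For the carbon the calculation gives a charge of -0.27 e on C7 at the reactant end of the path and a charge of -0.12 e on C7 at the transition state. For the nitrogen it gives a charge of -0.35 e on N3 at the reactant end of the path and a charge of -0.31 e on N3 at the transition state.

What does the closure cost? For the energies, the level is ωB97M-V/def2-TZVP//B3LYP-D3(BJ)/def2-SVP in the gas phase and the energies are given in electronic energy, unless something else is named; a barrier is counted from the minimum at the reactant end of the path. The calculation gives a barrier of 51.6 kcal/mol in electronic energy above the minimum at the reactant end of the path at ωB97M-V/def2-TZVP//B3LYP-D3(BJ)/def2-SVP in the gas phase. For the whole step it gives a reaction energy of 21.1 kcal/mol in electronic energy between the minima at the two ends of the path at ωB97M-V/def2-TZVP//B3LYP-D3(BJ)/def2-SVP in the gas phase.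

The verdicts remain, guess by guess. On the length of the new bond: the blind forecast of 2.05 Å for C7-N3 at the transition state came out 0.03 Å too long, which counts as a hit. On the place of the saddle point along the path: the blind forecast that the transition state would be late does not hold: the transition state is central. On the energy: the blind forecast of 46.0 kcal/mol for the barrier in electronic energy above the minimum at the reactant end of the path at ωB97M-V/def2-TZVP//B3LYP-D3(BJ)/def2-SVP in the gas phase came out 5.6 kcal/mol too low.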